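`COC(=O)[C:8]#[N+:1][N-:6]C.CO[C:4](C)=[CH2:9]`

Notes on this step, for later. Five atoms make up the ring in which the bonds change: C8, N1, N6, C9 and C4. The step as drawn: `COC(=O)[C:8]#[N+:1][N-:6]C.CO[C:4](C)=[CH2:9]>>COC(=O)[C:8]1=[N:1][N:6](C)[CH2:9][C@:4]1(C)OC`. The step drawn here, read from left to right, is a 1,3-dipolar cycloaddition of a nitrile imine to an alkene.

Reading the left side. One partner is a chain of three atoms, C8, N1 and N6. C8 carries the methyl ester group and is drawn triple-bonded to N1. N1 is the middle atom and bears the formal plus charge, while N6 bears the formal minus charge and a methyl group. The other partner has a double bond between C4 and C9. C4 holds a methoxy group and a methyl group, and C9 is a methylene end.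

Reading the right side. C8 is joined to C4 and N6 to C9, so the two ends of the chain have met the two carbons of the double bond and a ring has closed. Two bonds form, C8-C4 and N6-C9. C4-C9 drops to a single bond, and C8-N1 is drawn double, with the ester group still on C8. N1, the middle atom, gains no new partner. The formal charges are gone. C4 is now a stereocentre with four different groups on it: methoxy, methyl, C8 and C9. N6 keeps its methyl group.

Housekeeping for the numbers: unless something else is named, an energy here is an electronic energy at B3LYP-D3(BJ)/def2-SVP in the gas phase, and a barrier is counted from the complex of the two partners; the charges are IAO charges and the bond orders are of Wiberg's kind, in the IAO basis.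

What do C8-C4 and N6-C9 look like on the climb? The point at 25% of the stretch of the path in which the bonds change has an electronic energy at B3LYP-D3(BJ)/def2-SVP in the gas phase of 18.8 kcal/mol above the complex of the two partners, with 2.43 Å for C8-C4 (bond order 0.17), 2.40 Å for N6-C9 (0.17).

Where does the transition state lie? The transition state comes at 33% of the stretch of the path in which the bonds change.

How high does it stand? The calculation has a barrier above the complex of the two partners, in electronic energy at B3LYP-D3(BJ)/def2-SVP in the gas phase that comes to 19.6 kcal/mol, with a barrier above the complex of the two partners, in electronic energy at ωB97M-V/def2-TZVP//B3LYP-D3(BJ)/def2-SVP in the gas phase that comes to 21.8 kcal/mol right beside it.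

How far have the two forming bonds come at the transition state? Early or late is judged here by the bond orders: on average the two forming bonds have come 27% of their way at the transition state (early under 40%, late over 60%), which makes it early; the place on the way, in per cent of the stretch, is a second measure. The path runs in one stage.

And C8-C4 and N6-C9 on the other side of the transition state? The point at 96% of the stretch of the path in which the bonds change has an electronic energy at B3LYP-D3(BJ)/def2-SVP in the gas phase of 28.4 kcal/mol below the complex of the two partners, with 1.68 Å for C8-C4 (bond order 0.89), 1.63 Å for N6-C9 (0.91).

The path goes on beyond the point at 96% of that stretch: the energy there is still 21.3 kcal/mol above the minimum at the product end of the path. The whole step has a reaction energy of -49.7 kcal/mol between the minima at the two ends of the path, in electronic energy at B3LYP-D3(BJ)/def2-SVP in the gas phase.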